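Question: how far along its path from the reactants to the product does the saddle point of the step `C[Si](C)(C)[C:8](C)=[N+:6]=[N-:4].Cl[C:7]#[CH:3]>>C[Si](C)(C)[C@:8]1(C)[N:6]=[N:4][C:7](Cl)=[CH:3]1` lie, and where does that place it among the steps of its class?

Two bonds have to be made, C8-C3 and N4-C7, and no bond has to be broken outright. C8-N6 drops to a single bond, and C3-C7 drops from a triple to a double bond. N6-N4 is drawn as a double bond on both sides of the arrow. The step drawn here, read from left to right, is a 1,3-dipolar cycloaddition of a diazo compound to an alkyne.

The diazo compound stands on the left of the arrow. Its carbon C8 is double-bonded to N6, and N6 is double-bonded to the terminal nitrogen N4, with a formal plus charge on N6 and a formal minus charge on N4. C8 carries two groups, a methyl group and a trimethylsilyl group, and the silicon of that group is bonded directly to C8. The alkyne is chloroacetylene, a molecule of two carbons: C7 bears the chlorine atom, C3 bears the hydrogen atom, and the triple bond C3-C7 joins them.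

The new bonds pair the ends in one particular way, as drawn. The diazo carbon C8 is joined to the hydrogen-bearing C3, and the terminal nitrogen N4 is joined to the chlorine-bearing C7. The middle nitrogen N6 gains no new partner.

The product is a neutral five-membered ring that runs from C8 through N6, N4, C7 and C3 and back to C8. Its double bonds are N6-N4 and C3-C7, and its single bonds are C8-N6, N4-C7 and C8-C3. C8 now has four single bonds, to the methyl group, the silicon, N6 and C3, and it is drawn as a stereocentre. The chlorine atom remains on C7 and the hydrogen atom remains on C3. The formal charges of the diazo group are absent from the product.

At the saddle point the reacting atoms C8, N6, N4, C7 and C3 form a ring of five atoms.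

Energies are electronic, at B3LYP-D3(BJ)/def2-SVP in the gas phase, counted from the complex of the two partners; how far a bond has come means the share made of its change in Wiberg bond order between the path's two ends. The barrier comes to 15.7 kcal/mol, the reaction energy to -57.8 kcal/mol. At the saddle point C8-C3 measures 2.28 Å (bond order 0.28) and N4-C7 measures 2.32 Å (bond order 0.24). At the saddle point the two forming bonds have come 23% of their way on the mean; its class, 233 steps computed alike, has a median of 27%, with eight of ten from 23% to 30%: this step lies at the lower edge of that span, within a point of its end. These steps split at their median reaction energy, -44.0 kcal/mol: the more downhill half has its saddle points at a median of 25%, the other half at 28%: in this class the bonds have come less far at the saddle points of the more downhill steps; this step is of the more downhill half. The 87 classes computed alike, cut in three by their median reaction energies: in the most downhill third (-107.9 kcal/mol to -31.5 kcal/mol) the classes' saddle points lie at a median of 27%, in the middle third at 39%, in the third at the uphill end (-9.5 kcal/mol to +39.7 kcal/mol) at 51%; this step's class, at -44.0 kcal/mol, is of the first third; for related steps textbooks know this direction, the more downhill the earlier the saddle point, as the Hammond postulate. On a next step of this step's class allow for 4 points to either side of the class's median: eight of ten or more of its steps lie within that; less far the more downhill that next step is.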